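Look first at what sits around the reacting atoms. In `COc1cc[n:7]cc1` the ring nitrogen N7 carries no substituent, and a methoxy group stands on the ring carbon directly across from it. In `C[CH:6](C)[Br:8]` the carbon C6 carries two methyl groups, one hydrogen and the bromine Br8. Here is the step as drawn: `COc1cc[n:7]cc1.C[CH:6](C)[Br:8]>>COc1cc[n+:7]([CH:6](C)C)cc1.[Br-:8]`. As drawn, from left to right, this step is a Menshutkin-type alkylation of an azine at nitrogen by an alkyl halide. What changes? N7-C6 forms and C6-Br8 breaks. The two neutral molecules on the left become a cation and a bromide anion on the right.

What would you predict from these structures alone? The forecaster reasoned that the methoxy group would make N7 a better nucleophile. It expected the two methyl groups on C6 to get in the way of the incoming nitrogen and the departing bromide. The forecaster judged that this cost should outweigh the gain from the methoxy group. And the energy of the whole step? The forecaster reasoned that bromide should leave well and that the new N7-C6 bond should be strong. It expected the product cation to share its positive charge between the ring and the methoxy oxygen. The forecaster argued that forming ions should pay only modestly, and that the branched group on N7 should cost a little more. It concluded that the step should run only mildly downhill.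

How high is the barrier, then? Before any number, you need the convention: barriers are counted from the separated molecules; the geometries were optimised in that medium too; unless something else is named they are given in electronic energy, in a conductor-like polarizable continuum model of acetonitrile, at ωB97M-V/def2-TZVP//B3LYP-D3(BJ)/ma-def2-SVP (with p functions on hydrogen). The calculation gives a 17.0 kcal/mol barrier in electronic energy above the separated molecules at ωB97M-V/def2-TZVP//B3LYP-D3(BJ)/ma-def2-SVP (with p functions on hydrogen) in a conductor-like polarizable continuum model of acetonitrile. The blind forecast of 24.0 kcal/mol for the barrier in electronic energy above the separated molecules at ωB97M-V/def2-TZVP//B3LYP-D3(BJ)/ma-def2-SVP (with p functions on hydrogen) in a conductor-like polarizable continuum model of acetonitrile was 7.0 kcal/mol too high.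

That is one barrier of several. Now bring in zero-point energy, and you have a 16.8 kcal/mol barrier in electronic energy with zero-point energy above the separated molecules at ωB97M-V/def2-TZVP//B3LYP-D3(BJ)/ma-def2-SVP (with p functions on hydrogen) in a conductor-like polarizable continuum model of acetonitrile. Then take enthalpy, which gives you a 17.4 kcal/mol barrier in enthalpy above the separated molecules at ωB97M-V/def2-TZVP//B3LYP-D3(BJ)/ma-def2-SVP (with p functions on hydrogen) in a conductor-like polarizable continuum model of acetonitrile. What about free energy? Here the saddle point stands at a 26.9 kcal/mol barrier in free energy (harmonic, 1 atm) above the separated molecules at ωB97M-V/def2-TZVP//B3LYP-D3(BJ)/ma-def2-SVP (with p functions on hydrogen) in a conductor-like polarizable continuum model of acetonitrile. Change the standard state and you read a 25.0 kcal/mol barrier in free energy (harmonic, 1 M) above the separated molecules at ωB97M-V/def2-TZVP//B3LYP-D3(BJ)/ma-def2-SVP (with p functions on hydrogen) in a conductor-like polarizable continuum model of acetonitrile. What is the treatment of low modes after Grimme? Each vibration's entropy is placed between that of a harmonic oscillator and that of a free rotor, the softer the vibration the closer to the rotor, while zero-point energy and enthalpy stay harmonic. With that treatment the calculation arrives at a 28.7 kcal/mol barrier in free energy (low modes after Grimme, 1 atm) above the separated molecules at ωB97M-V/def2-TZVP//B3LYP-D3(BJ)/ma-def2-SVP (with p functions on hydrogen) in a conductor-like polarizable continuum model of acetonitrile. Its partner on the other standard state is a 26.8 kcal/mol barrier in free energy (low modes after Grimme, 1 M) above the separated molecules at ωB97M-V/def2-TZVP//B3LYP-D3(BJ)/ma-def2-SVP (with p functions on hydrogen) in a conductor-like polarizable continuum model of acetonitrile.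

Now keep the geometries and change the method. With the saddle point and the minima on both sides kept as optimised at B3LYP-D3(BJ)/ma-def2-SVP (with p functions on hydrogen), the barrier in electronic energy above the separated molecules in a conductor-like polarizable continuum model of acetonitrile comes to 11.2 kcal/mol at B3LYP-D3(BJ)/ma-def2-SVP (with p functions on hydrogen), 12.4 kcal/mol at B3LYP-D3(BJ)/def2-TZVP, 17.8 kcal/mol at M06-2X/def2-TZVP and 17.0 kcal/mol at ωB97M-V/def2-TZVP.

What does the continuum do to the barrier? Going from the gas phase to a conductor-like polarizable continuum model of acetonitrile at B3LYP-D3(BJ)/ma-def2-SVP (with p functions on hydrogen), both on the geometries optimised in a conductor-like polarizable continuum model of acetonitrile, in electronic energy, lowers the barrier, counted from the separated molecules, by 7.4 kcal/mol. What of the other media? Going from the gas phase to a conductor-like polarizable continuum model of dichloromethane at B3LYP-D3(BJ)/ma-def2-SVP (with p functions on hydrogen), both on the geometries optimised in a conductor-like polarizable continuum model of acetonitrile, in electronic energy, lowers the barrier, counted from the separated molecules, by 6.5 kcal/mol. For the third medium, going from the gas phase to a conductor-like polarizable continuum model of water at B3LYP-D3(BJ)/ma-def2-SVP (with p functions on hydrogen), both on the geometries optimised in a conductor-like polarizable continuum model of acetonitrile, in electronic energy, lowers the barrier, counted from the separated molecules, by 7.5 kcal/mol.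

Where does the step lead? The path ends with a -24.1 kcal/mol reaction energy in electronic energy between the minima at the two ends of the path at ωB97M-V/def2-TZVP//B3LYP-D3(BJ)/ma-def2-SVP (with p functions on hydrogen) in a conductor-like polarizable continuum model of acetonitrile. It also shows a -27.7 kcal/mol reaction energy in electronic energy between the minima at the two ends of the path at B3LYP-D3(BJ)/ma-def2-SVP (with p functions on hydrogen) in a conductor-like polarizable continuum model of acetonitrile. The calculation further reports a -20.7 kcal/mol reaction energy in electronic energy between the separate, relaxed molecules of the two sides at ωB97M-V/def2-TZVP//B3LYP-D3(BJ)/ma-def2-SVP (with p functions on hydrogen) in a conductor-like polarizable continuum model of acetonitrile. The blind forecast of -6.0 kcal/mol for the reaction energy in electronic energy between the separate, relaxed molecules of the two sides at ωB97M-V/def2-TZVP//B3LYP-D3(BJ)/ma-def2-SVP (with p functions on hydrogen) in a conductor-like polarizable continuum model of acetonitrile was 14.7 kcal/mol too high.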